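I start with the drawing: `CC(=O)/[CH:9]=[N+:2](/C)[O-:5].CCOC(=O)C[C:8]#[CH:6]>>CCOC(=O)C[C:8]1=[CH:6][C@H:9](C(C)=O)[N:2](C)[O:5]1`. C9 carries an acetyl group and one hydrogen. N2 carries a methyl group and a formal plus charge. O5 sits on N2 with a formal minus charge. C6 is the terminal alkyne carbon and bears one hydrogen. C8 bears a methylene group, and that methylene leads to the ethyl ester. The ester group therefore stands one carbon away from the triple bond. Now the bonds. Two bonds form, C9-C6 and O5-C8. C9-N2 drops to a single bond. C6-C8 goes from a triple bond to the ring double bond. The product ring has five atoms: O5, N2, C9, C6 and C8.

The step drawn here, read from left to right, is a 1,3-dipolar cycloaddition of a nitrone to an alkyne.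

What should the barrier look like? The forecaster reasoned that the acetyl group on C9 would lower the nitrone's empty orbital. The forecaster thought this would ease the barrier. It reasoned that the remote ester would activate the alkyne only weakly, and that this would push the barrier up. And the energy of the whole step? The forecaster expected the reaction to run downhill. It reasoned that two new single bonds would replace pi bonding, and that a stable ring would be made.

Now I need a convention. The setting, unless another is named: electronic energy, ωB97M-V/def2-TZVP//B3LYP-D3(BJ)/def2-SVP, the gas phase, with a barrier measured from the separated molecules.

The calculation gives a barrier of 8.4 kcal/mol above the separated molecules, in electronic energy at ωB97M-V/def2-TZVP//B3LYP-D3(BJ)/def2-SVP in the gas phase. I take that as my base. The blind forecast of 16.5 kcal/mol for the barrier in electronic energy above the separated molecules at ωB97M-V/def2-TZVP//B3LYP-D3(BJ)/def2-SVP in the gas phase lies 8.1 kcal/mol over the calculated value.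

Next, the kind of energy. I switch on zero-point energy and read a barrier of 9.4 kcal/mol above the separated molecules, in electronic energy with zero-point energy at ωB97M-V/def2-TZVP//B3LYP-D3(BJ)/def2-SVP in the gas phase. The enthalpy of activation is the difference in heat content between the transition state and the starting molecules at constant pressure. Enthalpy brings a barrier of 8.9 kcal/mol above the separated molecules, in enthalpy at ωB97M-V/def2-TZVP//B3LYP-D3(BJ)/def2-SVP in the gas phase. Free energy comes next, with a barrier of 22.9 kcal/mol above the separated molecules, in free energy (harmonic, 1 atm) at ωB97M-V/def2-TZVP//B3LYP-D3(BJ)/def2-SVP in the gas phase. I treat the low modes differently and get a barrier of 23.6 kcal/mol above the separated molecules, in free energy (low modes after Grimme, 1 atm) at ωB97M-V/def2-TZVP//B3LYP-D3(BJ)/def2-SVP in the gas phase. Then I change the standard state. The harmonic treatment now shows a barrier of 21.0 kcal/mol above the separated molecules, in free energy (harmonic, 1 M) at ωB97M-V/def2-TZVP//B3LYP-D3(BJ)/def2-SVP in the gas phase. The low-mode treatment shows a barrier of 21.7 kcal/mol above the separated molecules, in free energy (low modes after Grimme, 1 M) at ωB97M-V/def2-TZVP//B3LYP-D3(BJ)/def2-SVP in the gas phase.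

Where does the count begin? I count again and find a barrier of 18.0 kcal/mol above the complex of the two partners, in electronic energy at ωB97M-V/def2-TZVP//B3LYP-D3(BJ)/def2-SVP in the gas phase. The same complex gives a barrier of 20.4 kcal/mol above the complex of the two partners, in free energy (harmonic, 1 M) at ωB97M-V/def2-TZVP//B3LYP-D3(BJ)/def2-SVP in the gas phase. Now I compare the two zeros. Counted from the complex of the two partners the barrier in electronic energy at B3LYP-D3(BJ)/def2-SVP in the gas phase is 12.2 kcal/mol higher than counted from the separated molecules. Keep basis-set superposition in mind: with a double-zeta basis, partners that sit close use each other's basis functions, so the complex and the saddle point both come out a few kcal/mol too low relative to the separated molecules.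

Where does the step lead?

The path ends with a -43.7 kcal/mol reaction energy between the minima at the two ends of the path, in electronic energy at ωB97M-V/def2-TZVP//B3LYP-D3(BJ)/def2-SVP in the gas phase. The same path shows a -37.8 kcal/mol reaction energy between the minima at the two ends of the path, in electronic energy at B3LYP-D3(BJ)/def2-SVP in the gas phase. The two sides show a -53.4 kcal/mol reaction energy between the separate, relaxed molecules of the two sides, in electronic energy at ωB97M-V/def2-TZVP//B3LYP-D3(BJ)/def2-SVP in the gas phase. The blind forecast of -36.0 kcal/mol for the reaction energy in electronic energy between the separate, relaxed molecules of the two sides at ωB97M-V/def2-TZVP//B3LYP-D3(BJ)/def2-SVP in the gas phase lies 17.4 kcal/mol over the calculated value.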